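`CCC[C@H:3]1[CH2:5][C:4](=O)[O:9]1`

C5-C3 and O9-C4 are the bonds to ask about in `CCC[C@H:3]1[CH2:5][C:4](=O)[O:9]1>>CCC[CH:3]=[O:9].O=[C:4]=[CH2:5]`: are they made or broken?

As drawn, from left to right, this step is a [2+2] cycloreversion of a beta-lactone to a ketene and a carbonyl compound.

Both break, and no new bond joins two atoms that were apart.

What does the reactant hold at these atoms? `CCC[C@H:3]1[CH2:5][C:4](=O)[O:9]1` has a four-membered ring of C3, C5, C4 and O9, in which O9 bridges C3 and C4. C3 is a stereocentre that carries a propyl chain and one hydrogen, C5 is a methylene group, and C4 bears the exocyclic carbonyl oxygen.

What do the two fragments become? C3 and O9 leave as butanal, `CCC[CH:3]=[O:9]`, where C3-O9 rises to a double bond. C4 and C5 leave as ketene, `O=[C:4]=[CH2:5]`, where C5-C4 rises to a double bond.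

The geometries are those optimised in the gas phase, and a solvent model enters by single-point energies on them; as its zero a barrier has the reactant at its lowest located minimum; the barriers told here are electronic energies, all at B3LYP-D3(BJ)/def2-SVP.

In a conductor-like polarizable continuum model of acetonitrile this step's barrier is 55.4 kcal/mol; in the SMD (solvation model based on density) continuum model of acetonitrile it is 55.7 kcal/mol; the shift with the change of model is +0.3 kcal/mol.

In the class as counted, 167 steps, the barrier shifts by a median of +0.5 kcal/mol, in eight of ten steps by +0.3 kcal/mol to +0.8 kcal/mol; this step, itself counted, lies at the lower edge of that span.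

Where a further step of this class comes in, the barrier in the SMD model of acetonitrile is estimated as the one in the conductor-like model of acetonitrile plus 0.5 kcal/mol; the margin that goes with the estimate is 0.3 kcal/mol, the farthest that the span runs from its median; that margin is on the change of model alone; with 0.3 kcal/mol of margin on 0.5 kcal/mol, eight cases of ten share the sign of the shift, while its size runs from +0.3 kcal/mol to +0.8 kcal/mol.

On the present step 55.4 kcal/mol plus 0.5 kcal/mol comes out at 55.9 kcal/mol; in the SMD model of acetonitrile the calculation finds 55.7 kcal/mol; the gap, 0.2 kcal/mol, lies inside the margin; the barrier in the conductor-like model of acetonitrile, left as it is, lies 0.3 kcal/mol from the value computed in the SMD model of acetonitrile.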